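How high is the barrier when an iron hydride hands its hydrogen to this ketone? Start with the drawing: `Cc1sc(Nc2cc(Cl)cc(Cl)c2)nc1[C:8](C)=[O:6].[FeH2:9]<-1<-2(<-[C-]#[O+])<-[P:7](CC[NH:5]2CC[P:4]1(C(C)C)C(C)C)(C(C)C)C(C)C>>Cc1sc(Nc2cc(Cl)cc(Cl)c2)nc1[C@H:8](C)[O-:6].[FeH+:9]<-1<-2(<-[C-]#[O+])<-[NH:5](CC[P:4]1(C(C)C)C(C)C)CC[P:7]2(C(C)C)C(C)C`. The step is the shift of a hydride from a pincer complex of iron to a carbonyl group, as far as the ion pair. As drawn, C8-H9a forms, and Fe9-H9a breaks. In the starting complex Fe9 carries carbon monoxide and an amine pincer with two diisopropylphosphino arms. Besides H9a, the iron holds a second hydride, H9b. The amine nitrogen N5 carries H5, and ethylene links tie it to P4 and P7. The carbonyl carbon C8 carries a methyl group and a thiazole ring, and that ring bears a methyl group and an amino link to a dichlorophenyl ring. The two drawn molecules lie together as a single complex at the start. The source of both geometries and energies is a neural network potential, OrbMol v2. The complex was taken as a singlet throughout.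

The forecaster saw the drawing, the kind of step, the method and a note on the starting form, but no number. The forecaster reasoned that the phosphine arms, the amine and the hydride H9b all pushed electrons onto the iron, leaving H9a strongly hydridic and ready to go. It judged the ketone activated by the electron-poor thiazole ring on C8, whose ring nitrogen it mistakenly thought could help to carry the growing alkoxide charge (the ring is not conjugated with the alkoxide and can act on it only inductively), while H5 on N5 was to hold O6 as that charge built. Such a path kept the ketone off the metal, and the forecaster took the barrier to be modest. It judged the main penalty to be charge separation in the gas phase, with nothing to screen the cation from the alkoxide and an iron left with an open site. Still, it judged that the ion pair stayed tight, held by the N5-H5 bond and by electrostatic attraction, and it placed the end moderately uphill with a small way back. The forecaster reasoned that an uphill step called for a somewhat late saddle point, with Fe9-H9a stretched and C8-H9a still well longer than its final bond.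

The calculation comes next. OrbMol v2 imitates ωB97M-V/def2-TZVPD, and a small network taught at this level on like steps corrected the electronic energies. Zero-point energy is not part of the electronic energies, and a hydrogen moves in this step. Values are gas-phase electronic energy, counted from the starting minimum. The path passes over a saddle point 8.9 kcal/mol above the start. The start is one located arrangement of the partners, in one conformer, which need not be the lowest. On the barrier the forecaster offered 10.0 kcal/mol, which is 1.1 kcal/mol too high. Counted from the start, the final form is 2.5 kcal/mol higher, and the product form faces a barrier of 6.4 kcal/mol for the way back. On end minus start the forecaster offered 5.0 kcal/mol, which is 2.5 kcal/mol too high. The step ends at an ion pair, in which O6 is held by H5 on N5. At the end H9a still bridges to Fe9, though no bond is drawn.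

The geometry completes the comparison. At the saddle point C8-H9a stands at 1.62 Å, and Fe9-H9a is 1.65 Å at the saddle. For C8-H9a in the transition state the guess stood at 1.58 Å, 0.04 Å too short. On Fe9-H9a at the transition state the forecaster gave 1.66 Å, which is 0.01 Å too long. O6···H5 is 1.86 Å at the saddle, and at the transition state N5-H5 stands at 1.03 Å. At the saddle point O6-C8 is 1.25 Å. Fe9-H9b is 1.54 Å at the saddle point. Fe9-P4 reads 2.21 Å in the transition state, and at the saddle point Fe9-P7 measures 2.21 Å. Bond lengths at the start and the end are left out, as too few were checked.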